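A: The problem as set. Take the step `O=[C:5]([OH:7])[NH:1][CH2:9][CH3:4]>>[NH:1]=[CH2:9].[CH4:4].O=[C:5]=[O:7]`, in which one molecule gives three. How high is the barrier above the reactant, and which of C4-H7 and N1-C5 is further along at the transition state? The energies are electronic energies at B3LYP-D3/TZVP in the gas phase, each side as the set optimised it, each molecule on its own: the energies and the saddle point come from the RGD1 data set, which assigned the saddle point to this reaction with a trained classifier and reports no path followed from it at a DFT level. Ours are the bond orders (Wiberg, IAO basis) and the IAO charges, at B3LYP-D3(BJ)/def2-SVP on the set's geometries.

B: What do the drawn structures fix?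

A: H7 sits on O7 in the reactant and on C4 in the product. C4-H7 forms, while O7-H7, N1-C5 and C9-C4 break. The reacting atoms N1, C5, O7, H7, C4 and C9 close a ring of six atoms at the transition state.

B: And what would one say without a computer?

A: The forecaster reasoned that the hydrogen has to be received by a saturated methyl carbon. It reasoned that the bond to be given up for this is an unactivated carbon-carbon single bond. The forecaster argued that neither the good proton donor nor the pull of carbon dioxide could lower that cost. It therefore expected a very high barrier. The hydrogen should sit between its two partners, so the forecaster expected the new bond to be stretched. The forecaster pictured the breaking carbon-carbon bond as stretched beyond a single bond but not severed.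

B: Then the height.

A: The calculation gives a barrier above the reactant that comes to 72.3 kcal/mol. The blind forecast of 82.0 kcal/mol for the barrier was 9.7 kcal/mol too high.

B: What of the other side?

A: The balance of the step is a 21.8 kcal/mol reaction energy. The back reaction has a 50.4 kcal/mol reverse barrier above the separate products.

B: Now the geometry of the ring.

A: The optimised saddle point has C4-H7 at 1.31 Å and O7-H7 at 1.35 Å and N1-C5 at 1.50 Å and C9-C4 at 2.15 Å at the transition state. For the hydrogen's new bond: the forecast of 1.45 Å for C4-H7 was 0.14 Å too long, which counts as a hit. The forecast of 2.15 Å for C9-C4 was exactly right, which counts as a hit.

B: How far has each of the two bonds in question come?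

A: In shares of bond order, C4-H7 has made 49% of its change in bond order, and N1-C5 has made 27% of its change in bond order. C4-H7 is further along than N1-C5 at the transition state.

In short: a barrier of 72.3 kcal/mol above the reactant at B3LYP-D3/TZVP; C4-H7 further along than N1-C5 at the transition state.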